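The same two molecules, the diene `F/[CH:6]=[CH:9]/[CH:1]=[CH2:7]` and the amide `NC(=O)[CH:8]=[CH2:4]`, can combine along four paths. C6 of the diene carries the fluorine and C7 is its methylene end; C8 of the amide carries the amide group and C4 is its methylene end. All four products contain a ring of six carbons, and all four paths share the same changes in the old skeleton: C1-C9 rises to a double bond, C7-C1 drops to a single bond, C9-C6 drops to a single bond, and C4-C8 drops to a single bond.

The fork lies in the two new bonds. In the ortho paths C7-C4 and C6-C8 form, and the ring carries the fluorine and the amide group on neighbouring carbons. In the meta paths C7-C8 and C6-C4 form, and one ring carbon, C4, stands between the two substituents. Each connection goes under two names, exo and endo, with the same bonds under both names and a different stereoisomer as product. The exo ortho path leads to `NC(=O)[C@H]1CCC=C[C@@H]1F`, the endo meta path to `NC(=O)[C@@H]1CC=C[C@H](F)C1`, the exo meta path to `NC(=O)[C@H]1CC=C[C@H](F)C1` and the endo ortho path to `NC(=O)[C@@H]1CCC=C[C@@H]1F`. At each transition state the reacting atoms form a ring of six atoms, and the amide's carbonyl group is s-cis to the reacting C4-C8 double bond.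

How far have the two new bonds come on each path? How high is each barrier? Do the four paths separate, and in what do their transition states differ?

Throughout, bond orders are Wiberg bond orders in the IAO basis and charges are IAO charges, at B3LYP-D3(BJ)/def2-SVP. Take the exo ortho path: C7-C4 at the transition state of the exo ortho path, 2.13 Å, is shorter than C6-C8, 2.42 Å. The endo meta path brings a different pair of atoms into contact: C6-C4 at the transition state of the endo meta path, 2.14 Å, is shorter than C7-C8, 2.38 Å. The exo meta path joins that same pair: C7-C8 at the transition state of the exo meta path, 2.40 Å, is longer than C6-C4, 2.11 Å. The endo ortho path returns to the bonds of the exo ortho path: C7-C4 at the transition state of the endo ortho path, 2.14 Å, is shorter than C6-C8, 2.41 Å. The transition state is early in all four paths.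

Now the barriers. Energies are given in electronic energy at ωB97M-V/def2-TZVP//B3LYP-D3(BJ)/def2-SVP in the gas phase, unless something else is named, and a barrier is counted from the separated molecules. The optimised saddle points give a barrier of 15.8 kcal/mol in electronic energy above the separated molecules at ωB97M-V/def2-TZVP//B3LYP-D3(BJ)/def2-SVP in the gas phase on the exo ortho path. Beside it stands a barrier of 17.7 kcal/mol in electronic energy above the separated molecules at ωB97M-V/def2-TZVP//B3LYP-D3(BJ)/def2-SVP in the gas phase on the endo meta path. Next comes a barrier of 16.8 kcal/mol in electronic energy above the separated molecules at ωB97M-V/def2-TZVP//B3LYP-D3(BJ)/def2-SVP in the gas phase on the exo meta path. The series is complete with a barrier of 16.4 kcal/mol in electronic energy above the separated molecules at ωB97M-V/def2-TZVP//B3LYP-D3(BJ)/def2-SVP in the gas phase on the endo ortho path.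

Between the two ortho paths, the barrier in electronic energy above the separated molecules at ωB97M-V/def2-TZVP//B3LYP-D3(BJ)/def2-SVP in the gas phase of the endo ortho path and that of the exo ortho path lie 0.6 kcal/mol apart, which counts as about the same. The exo ortho path and the endo ortho path lie too close to name a winner. And the meta paths beside the exo ortho path? The barrier in electronic energy above the separated molecules at ωB97M-V/def2-TZVP//B3LYP-D3(BJ)/def2-SVP in the gas phase of the exo meta path and that of the exo ortho path lie 0.9 kcal/mol apart, which counts as about the same. Going from the endo meta path to the exo ortho path lowers the barrier in electronic energy above the separated molecules at ωB97M-V/def2-TZVP//B3LYP-D3(BJ)/def2-SVP in the gas phase by 1.9 kcal/mol, from 17.7 kcal/mol to 15.8 kcal/mol. The four paths span a range of 1.9 kcal/mol between the lowest and the highest value of the barrier in electronic energy above the separated molecules at ωB97M-V/def2-TZVP//B3LYP-D3(BJ)/def2-SVP in the gas phase in the series.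

Which charges do the reacting carbons carry? The two diene ends show 0.17 e on C6 at the transition state of the exo ortho path and -0.25 e on C7. Beside these stand 0.18 e on C6 at the transition state of the endo meta path and -0.27 e on C7. Next come 0.19 e on C6 at the transition state of the exo meta path and -0.26 e on C7, and then 0.16 e on C6 at the transition state of the endo ortho path and -0.26 e on C7. The two carbons of the amide show -0.24 e on C4 at the transition state of the exo ortho path and -0.22 e on C8. Beside these stand -0.26 e on C4 at the transition state of the endo meta path and -0.20 e on C8. Next come -0.26 e on C4 at the transition state of the exo meta path and -0.20 e on C8, and then -0.24 e on C4 at the transition state of the endo ortho path and -0.21 e on C8.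

Now the products. The calculation reports a reaction energy on the exo ortho path of -49.8 kcal/mol in electronic energy between the separate, relaxed molecules of the two sides at ωB97M-V/def2-TZVP//B3LYP-D3(BJ)/def2-SVP in the gas phase. Beside it stands a reaction energy on the endo meta path of -47.9 kcal/mol in electronic energy between the separate, relaxed molecules of the two sides at ωB97M-V/def2-TZVP//B3LYP-D3(BJ)/def2-SVP in the gas phase. Next comes a reaction energy on the exo meta path of -49.5 kcal/mol in electronic energy between the separate, relaxed molecules of the two sides at ωB97M-V/def2-TZVP//B3LYP-D3(BJ)/def2-SVP in the gas phase. The series is complete with a reaction energy on the endo ortho path of -48.8 kcal/mol in electronic energy between the separate, relaxed molecules of the two sides at ωB97M-V/def2-TZVP//B3LYP-D3(BJ)/def2-SVP in the gas phase.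

For the two ortho paths a second set of barriers remains. One entry is a barrier of 9.0 kcal/mol in electronic energy above the separated molecules at B3LYP-D3(BJ)/def2-SVP in the gas phase on the exo ortho path. The other is a barrier of 9.3 kcal/mol in electronic energy above the separated molecules at B3LYP-D3(BJ)/def2-SVP in the gas phase on the endo ortho path.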